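`[H]/N=C(\C)[CH:2](C)[N+:5]#[C-:3]`

Two bonds carry this rearrangement: C2-C3 forms and C2-N5 breaks. In the starting material `[H]/N=C(\C)[CH:2](C)[N+:5]#[C-:3]`, the carbon C2 bears a methyl group, the imine carbon and the isocyano group, which is attached through its nitrogen N5. The terminal carbon C3 carries the formal negative charge, and N5 the formal positive one. In `[H]/N=C(\C)[CH:2](C)[C:3]#[N:5]` the same two-atom unit is attached to C2 through C3, and N5 has become the terminal atom of a cyano group with no formal charges drawn. The triple bond between C3 and N5 is drawn on both sides of the equation, and the imine, with its methyl group and its hydrogen on nitrogen, is drawn unchanged. The whole event is thus the passage of C2 from one end of the two-atom unit to the other.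

Three questions remain open once the structures have been read. How do the two contacts of C2 stand in the middle of the passage? Where on the path does the transition state lie? How high is the barrier?

Some conventions are needed for what comes next. For the bonding descriptors, the charges are IAO charges and the bond orders are of Wiberg's kind, in the IAO basis. For the energies, barriers are counted from the minimum at the reactant end of the path; unless something else is named they are given in electronic energy, in the gas phase, at B3LYP-D3(BJ)/def2-SVP. As to the overall form of the profile, the path has a single stage.

The place to look is C2 and its distances to the two atoms of the migrating unit. At the midpoint of the passage both contacts of C2 are of interest: 50% into the stretch of the path in which the bonds change, the electronic energy at B3LYP-D3(BJ)/def2-SVP in the gas phase stands at 41.4 kcal/mol above the minimum at the reactant end of the path; C2-C3 is 1.96 Å long (bond order 0.35), C2-N5 is 1.83 Å long (0.53). Each bond can also be located by its own marker of progress along the path. In the calculation, C2-N5 is half changed at 52% of the stretch of the path in which the bonds change, and C2-C3 is half changed at 65% of that stretch.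

Where, then, is the summit? On the computed path, the transition state comes at 63% of that stretch. A second criterion for its position uses the bonds themselves: judged by how far the bond changes have come, the transition state is central.

Beyond the summit, the thing to examine is again the pair of contacts at C2, now on the product side, along with the energy still stored in the structure. There, 74% into the stretch of the path in which the bonds change, the electronic energy at B3LYP-D3(BJ)/def2-SVP in the gas phase stands at 41.6 kcal/mol above the minimum at the reactant end of the path; C2-C3 is 1.77 Å long (bond order 0.68), C2-N5 is 2.09 Å long (0.23).

The last question is the height of the summit itself, and for this two treatments of the energy are available on the same geometries. Along the path as optimised, the rearrangement has a 44.6 kcal/mol barrier in electronic energy above the minimum at the reactant end of the path at B3LYP-D3(BJ)/def2-SVP in the gas phase. Re-evaluating the energy on those structures yields a 40.0 kcal/mol barrier in electronic energy above the minimum at the reactant end of the path at ωB97M-V/def2-TZVP//B3LYP-D3(BJ)/def2-SVP in the gas phase.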